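Student: In this reaction between a small cyclic imine and an enamine, how far has each bond come at the transition state, and where does the charge sit?

Tutor: Let us begin with the drawing, `N[CH:8]=[CH2:5].C1[C:2](=[NH:6])[CH2:3]1>>N[CH:8]([CH3:5])[CH2:3]C[C:2]#[N:6]`. One molecule is a three-membered carbon ring in which one ring carbon carries an exocyclic imine group with a hydrogen on its nitrogen. The other is a vinyl group with an amino group on one of its carbons. To fix the names, partner A is `[NH:6]=[C:2]1C[CH2:3]1`, which bears C2, C3, N6 and H6, and partner B is `[CH2:5]=[CH:8]N`, which bears C5 and C8. In partner A, C2 is the imine carbon, N6 its nitrogen, H6 the hydrogen on that nitrogen, and C3 a ring methylene next to C2. In partner B, C8 is the carbon that carries the amino group and C5 is the terminal methylene. Reading across the arrow, the hydrogen leaves nitrogen: N6-H6 breaks and C5-H6 forms. The ring opens where C3-C2 breaks, and the freed methylene is joined to the other molecule where C8-C3 forms. What remains of the imine is drawn as a cyano group in the open-chain product, and the former vinyl carbons are drawn with a single bond between them. The reacting atoms form a ring of six atoms at the transition state.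

Where does the path start? In the calculation, at the reactant end of the path the two partners lie side by side in one complex. Now, how far along is each bond at the three places?

The Wiberg bond orders (IAO basis, at B3LYP-D3(BJ)/def2-SVP) of the bonds that change, each at the reactant end of the path, at the transition state and at the product end: C5-H6 0.02, 0.60, 0.96; C8-C3 0.00, 0.25, 0.99; N6-H6 0.87, 0.30, 0.00; C3-C2 0.98, 0.55, 0.01; C2-N6 1.98, 2.36, 2.88; C8-C5 1.81, 1.27, 1.01.

Four of these bonds form or break. Which of them has travelled furthest at the saddle point? By the computed bond orders, of the bonds that form or break, N6-H6, which breaks, has come furthest at the transition state, 66% of its change in bond order, and C8-C3, which forms, least, 25%. N6-H6 is the bond between the imine nitrogen and its hydrogen. C8-C3 is the link between the amino-bearing carbon and the ring methylene, the one carbon-carbon bond that joins the two molecules.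

Next question: what do the atoms themselves carry at those same three places?

In e, and in the order reactant end of the path, transition state, product end, the named atoms bear these IAO charges, at B3LYP-D3(BJ)/def2-SVP: H6 0.25, 0.21, 0.13; N6 -0.40, -0.35, -0.24; C2 0.18, 0.15, 0.13; C3 -0.32, -0.41, -0.24; C8 0.00, 0.06, 0.03; C5 -0.41, -0.43, -0.39.

How do the atoms compare between the reactant end and the saddle point? On that stretch, no labelled atom's charge moves by as much as 0.10 e on the way to the transition state. And where on the path does the change come? Over the whole path, most of the shift in charge on the named atoms comes after the transition state. Counting whole molecules in place of single atoms, partner B has given up 0.17 e of charge at the transition state.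

Finally, how high is the climb? The calculation finds a 42.0 kcal/mol barrier in electronic energy above the separated molecules at ωB97M-V/def2-TZVP//B3LYP-D3(BJ)/def2-SVP in the gas phase.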